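Here is the step I have to think through: `C[N+:7](=[CH2:9])[CH2-:4].Fc1cccc(C[C:2]#[CH:5])c1>>C[N:7]1[CH2:9][CH:5]=[C:2](Cc2cccc(F)c2)[CH2:4]1`.

The forecaster thought of a bare ylide with no stabilizing group on either carbon. The step drawn here, read from left to right, is a 1,3-dipolar cycloaddition of an azomethine ylide to an alkyne. Partner A is `[CH2:9]=[N+:7]([CH2-:4])C`, which bears C4, N7 and C9, and partner B is `[CH:5]#[C:2]Cc1cccc(F)c1`, which bears C2 and C5.

Now I read the drawing and commit to what it shows. N7 carries a methyl group and stands between C4 and C9. C4 and C9 are both methylene carbons. C5 is the terminal alkyne carbon and carries one hydrogen. C2 carries the benzyl group, and the benzene ring of that group has a fluorine in the meta position. Two bonds form: C9-C5 and C4-C2. C5-C2 is drawn triple on the left and double on the right. C9-N7 is drawn double on the left and single on the right. The new ring has five atoms: N7, C9, C5, C2 and C4. That settles the bookkeeping.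

Next I follow the forecast to its end. The forecaster reasoned that partner A would lie very high in energy and be strongly nucleophilic. It thought the benzyl group would do little electronically. The forecaster expected a small frontier orbital gap and a strongly exothermic step. It reasoned that such a step should have a low barrier above the complex. The forecaster concluded that the transition state should be early, with both new bonds still long. The two ends of partner A look alike to me. The forecaster reasoned that any difference between the new bonds would have to come from partner B. It argued that C5 would carry the larger orbital coefficient. It reasoned that the benzyl group on C2 would leave C5 the more open end. The forecaster expected C9-C5 to be shorter than C4-C2 at the transition state. It thought the difference should stay small, since neither alkyne end would carry a polarizing group.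

Now the calculation. I start with the shape of the path. The path has a single stage. The saddle point carries a single imaginary frequency of 282i cm-1. At the transition state the reacting atoms form a ring of five atoms.

Now I go to the distances, one side at a time. On the terminal side the optimised structure has C9-C5 at 2.53 Å at the transition state. The forecast of 2.20 Å for C9-C5 was 0.33 Å too short. On the benzyl side the same structure has C4-C2 at 2.51 Å. The forecast of 2.35 Å for C4-C2 was 0.16 Å too short. For scale, the path ends with C9-C5 at 1.50 Å at the product end of the path and C4-C2 at 1.51 Å.

Distances alone leave me short of a measure of progress, so I turn to electrons. By bond order is meant the Wiberg bond order in the IAO basis, by charge the IAO charge, at B3LYP-D3(BJ)/def2-SVP. The new bonds carry a bond order of 0.20 for C9-C5 at the transition state and a bond order of 0.19 for C4-C2. Among the bonds already drawn, the saddle point has a bond order of 1.36 for C9-N7, a bond order of 2.66 for C5-C2 and a bond order of 1.35 for N7-C4. C9-C5 and C4-C2 are about equally far along at the transition state. On average the two forming bonds stand at 18% of their change in bond order at the transition state. As to where the saddle point sits on the road from complex to product, the blind forecast that the transition state would be early holds: the transition state is early.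

What about the motion itself? Of the stretching of the two forming bonds in the imaginary mode, C9-C5 makes up 48%. I turn to the electrons that move. Partner A has given up 0.13 e of charge at the transition state. I look at the orbitals of each partner next. The calculation places the HOMO of partner A at -4.2 eV at B3LYP-D3(BJ)/def2-SVP and the LUMO of partner A at 0.0 eV at B3LYP-D3(BJ)/def2-SVP. For the alkyne I note the HOMO of partner B at -6.9 eV at B3LYP-D3(BJ)/def2-SVP and the LUMO of partner B at -0.6 eV at B3LYP-D3(BJ)/def2-SVP. The gap from the HOMO of partner B to the LUMO of partner A at B3LYP-D3(BJ)/def2-SVP, 6.8 eV, is larger than the gap from the HOMO of partner A to the LUMO of partner B at B3LYP-D3(BJ)/def2-SVP, 3.6 eV.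

Energies come last. Energies are given in electronic energy at M06-2X/def2-TZVP//B3LYP-D3(BJ)/def2-SVP in the gas phase and a barrier is counted from the complex of the two partners, unless something else is named. The whole step comes with a reaction energy of -77.0 kcal/mol at M06-2X/def2-TZVP//B3LYP-D3(BJ)/def2-SVP in the gas phase, in electronic energy, between the minima at the two ends of the path. Does a surrounding medium move the climb? At B3LYP-D3(BJ)/def2-SVP, in electronic energy, the SMD (solvation model based on density) continuum model of acetonitrile in place of the gas phase moves the barrier, counted from the complex of the two partners, by 0.9 kcal/mol: the two values count as about the same. At B3LYP-D3(BJ)/def2-SVP, in electronic energy, the SMD (solvation model based on density) continuum model of toluene in place of the gas phase moves the barrier, counted from the complex of the two partners, by 0.2 kcal/mol: the two values count as about the same. One question remains: how high is the barrier? Level after level on the same structures (the saddle point and the minima on both sides, from B3LYP-D3(BJ)/def2-SVP), the barrier in electronic energy above the complex of the two partners in the gas phase reads 3.1 kcal/mol at B3LYP-D3(BJ)/def2-SVP, 2.5 kcal/mol at B3LYP-D3(BJ)/6-31G(d), 4.7 kcal/mol at M06-2X/6-311+G(d,p), 5.4 kcal/mol at ωB97X-D/6-311+G(d,p) and 5.1 kcal/mol at M06-2X/def2-TZVP. The blind forecast of 9.0 kcal/mol for the barrier in electronic energy above the complex of the two partners at M06-2X/def2-TZVP//B3LYP-D3(BJ)/def2-SVP in the gas phase was 3.9 kcal/mol too high.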